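`CC(C)(C)[c:6]1[n:2][n:7](C)[c:4](=O)[o:5]1`

Note to self, start from the drawing. A tert-butyl group sits on C6, a methyl group sits on N7, and C4 carries a carbonyl oxygen outside the ring: `CC(C)(C)[c:6]1[n:2][n:7](C)[c:4](=O)[o:5]1>>CC(C)(C)[C:6]#[N+:2][N-:7]C.O=[C:4]=[O:5]`. The step drawn here, read from left to right, is a loss of carbon dioxide from a 1,3,4-oxadiazol-2(3H)-one to a nitrile imine.

The reactant is one neutral molecule with one five-membered ring. Going round it, the atoms run C6, N2, N7, C4, O5 and back to C6. C6 has three neighbours: N2, O5 and the quaternary carbon of the tert-butyl group. N7 also has three: N2, C4 and the methyl carbon. C4 has N7, O5 and the carbonyl oxygen, which has no label in the drawing. O5 is the ring oxygen, joined to C6 and C4. N2 is joined to C6 and N7 and bears no substituent. No hydrogen sits on any ring atom, and no other reagent is drawn: one molecule goes in, two come out.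

Two bonds break: C6-O5 and N7-C4. That opens the ring at two places and leaves two fragments, one holding C6, N2 and N7, the other holding C4, O5 and the carbonyl oxygen. The second fragment is carbon dioxide, `O=[C:4]=[O:5]`. C4-O5 rises to a double bond, and C4 now bears two doubly bonded oxygens. The first fragment is the open-chain nitrile imine `C[N-:7][N+:2]#[C:6]C(C)(C)C`. C6-N2 rises to a triple bond, N2 bears a formal plus charge, and N7 bears a formal minus charge, so this product is neutral overall as well. N2 stays joined to N7.

Both barriers are electronic energies in the gas phase, counted from the reactant at its lowest located minimum, on geometries from B3LYP-D3(BJ)/def2-SVP. This step's barrier is 53.4 kcal/mol at B3LYP-D3(BJ)/def2-SVP and 58.6 kcal/mol at ωB97M-V/def2-TZVP: it moves by +5.2 kcal/mol. Among the 54 steps of its class computed alike the median move is +5.6 kcal/mol; between +5.1 kcal/mol and +6.7 kcal/mol lie eight of ten: this step lies inside that span. A next step of this class computed alike: its barrier at B3LYP-D3(BJ)/def2-SVP plus the class's median, give or take 1.1 kcal/mol, is what to expect at ωB97M-V/def2-TZVP: it held in eight of ten or more of these steps. This step's own sum, 59.0 kcal/mol, misses its barrier at ωB97M-V/def2-TZVP by 0.4 kcal/mol: within the allowance; without the median added the miss is 5.2 kcal/mol; this step is itself among the 54 steps counted.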